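In `O=[C:1]1[CH2:7][C@:8](c2ccccc2)(c2ccoc2)[O:2]1` the carbon C8 carries a phenyl group and a furyl group joined through its three position. Next to it stands C7, a methylene carbon, and C7 is bonded to the carbonyl carbon C1, which also holds O2. The molecule is a four-membered lactone ring.

Drawn in full, the step is `O=[C:1]1[CH2:7][C@:8](c2ccccc2)(c2ccoc2)[O:2]1>>O=[C:1]=[O:2].c1ccc([C:8](c2ccoc2)=[CH2:7])cc1`. As drawn, from left to right, this step is a loss of carbon dioxide from a beta-lactone ([2+2] cycloreversion to an alkene). Two ring bonds break, C8-O2 and C7-C1. C7-C8 rises to a double bond, and O2-C1 rises to a double bond in the carbon dioxide.

What should happen at C8? The forecaster reasoned that a positive charge developing there would spread into the phenyl and furyl rings. It reasoned that O2 would leave as a negative, carboxylate-like end of the departing fragment. The forecaster pictured a polarized path with the ring opening at C8-O2 and C7-C1 giving way only afterwards. It concluded that C8-O2 should change ahead of C7-C1. It expected two stages along the path, a heterolytic ring opening and then the loss of carbon dioxide. The forecaster reasoned that the two rings would lower the cost of the opening. It pictured the transition state with C8-O2 partly stretched and C7-C1 still intact, and it judged that place on the path to be central.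

The calculation now takes up the path. Unless something else is named, an energy here is an electronic energy at B3LYP-D3(BJ)/def2-SVP in the gas phase, and a barrier is counted from the minimum at the reactant end of the path. Bond orders are Wiberg bond orders in the IAO basis. On the climb, the bonds to watch are C8-O2 and C7-C1: 23% into the stretch of the path in which the bonds change, the electronic energy at B3LYP-D3(BJ)/def2-SVP in the gas phase stands at 16.6 kcal/mol above the minimum at the reactant end of the path; C7-C1 is 1.53 Å long (bond order 0.91), C8-O2 is 1.92 Å long (0.56).

Where does the transition state lie? The transition state lies at 55% of the stretch of the path in which the bonds change. The blind forecast that the transition state would be central holds: judged by how far the bond changes have come, the transition state is central.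

How high is that saddle point? The calculation finds a 25.1 kcal/mol barrier in electronic energy above the minimum at the reactant end of the path at B3LYP-D3(BJ)/def2-SVP in the gas phase. Beside it stands a 32.5 kcal/mol barrier in electronic energy above the minimum at the reactant end of the path at ωB97M-V/def2-TZVP//B3LYP-D3(BJ)/def2-SVP in the gas phase. On the height of the climb: the blind forecast of 29.0 kcal/mol for the barrier in electronic energy above the minimum at the reactant end of the path at B3LYP-D3(BJ)/def2-SVP in the gas phase was 3.9 kcal/mol too high.

Do C8-O2 and C7-C1 change together or one after the other? The blind forecast that C8-O2 would change before C7-C1 along the path holds: along the path C7-C1 lags behind C8-O2. In numbers, C8-O2 reaches half of its change at 34% of the stretch of the path in which the bonds change, and C7-C1 reaches half of its change at 67% of that stretch.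

What shape does the path take? The blind forecast that the path would run in two stages does not hold: along the path the bonds change in one stage.

Then the bond to look at is C7-C1: 76% into the stretch of the path in which the bonds change, the electronic energy at B3LYP-D3(BJ)/def2-SVP in the gas phase stands at 15.6 kcal/mol above the minimum at the reactant end of the path; C7-C1 is 1.94 Å long (bond order 0.32), C8-O2 is 2.45 Å long (0.03). At 76% of that stretch the path is not yet at its end: the energy there lies 33.1 kcal/mol above the minimum at the product end of the path. The calculation gives a -17.5 kcal/mol reaction energy in electronic energy between the minima at the two ends of the path at B3LYP-D3(BJ)/def2-SVP in the gas phase.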